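At first sight the forecaster pictured a cage with two azo bridges, one of which could leave as dinitrogen. The step as drawn is `C[C@@]1(C=O)C[C@:4]2(c3ccc(C#N)cc3)[N:7]=[N:9][C@H:8]1[N:5]=[N:2]2>>C[C@@]1(C=O)C[C:4](c2ccc(C#N)cc2)=[N:7][N:9]=[CH:8]1.[N:5]#[N:2]`. The step drawn here, read from left to right, is a retro-Diels-Alder loss of dinitrogen from the bridged adduct of an azine and an alkene or allene.

Which atoms take part? C4 carries the aryl ring with its cyano group, and C8 carries one hydrogen beside the quaternary carbon with the methyl and aldehyde groups. C4 and C8 are joined through N2 and N5 on one side and through N7 and N9 on the other. As drawn, C4-N2 and N5-C8 break, N2-N5 rises to a triple bond, and dinitrogen departs. In the same step C4-N7 and C8-N9 each rise to a double bond, and N9-N7 drops to a single bond. The ring that remains in the product has six members, and it keeps the aryl ring, the methyl group and the aldehyde group.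

How should the two breaking bonds compare? The forecaster argued that the aryl ring would stabilise the developing C4-N7 double bond. It reasoned that the methyl and aldehyde groups near C8 would offer no such help. It concluded that C4-N2 should be stretched further than N5-C8 at the transition state, with both breaking at once.

Where on the path should that transition state lie? The forecaster reasoned that the step should run strongly downhill since dinitrogen is exceptionally stable. It argued that so exothermic a step should reach its transition state early. Both breaking bonds should then still be partly intact at that point.

How high should the climb be? The forecaster thought that the conjugation gained in the product and the aryl ring at C4 would lower the barrier for an azo extrusion. It inferred one figure for the barrier and one length for each breaking bond.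

The calculation starts from the cage itself. Its optimised reactant has a C4-N2 distance of 1.48 Å at the reactant end of the path and an N5-C8 distance of 1.47 Å.

How far do these two bonds stretch at the saddle point? The optimised structure there has a C4-N2 distance of 1.87 Å at the transition state. The forecast of 2.15 Å for C4-N2 is 0.28 Å longer than the calculated value. For the other breaking bond, the same structure has an N5-C8 distance of 1.69 Å. The forecast of 1.95 Å for N5-C8 is 0.26 Å longer than the calculated value.

What does the climb cost? What follows is electronic energy at ωB97M-V/def2-TZVP on geometries from B3LYP-D3(BJ)/def2-SVP in the gas phase, with each barrier counted from the minimum at the reactant end of the path, wherever nothing else is named. Does the surrounding medium matter for this climb? In one continuum test, the barrier, counted from the reactant at its lowest located minimum, moves by 0.0 kcal/mol on the way from the gas phase into the SMD (solvation model based on density) continuum model of acetonitrile, at B3LYP-D3(BJ)/def2-SVP, in electronic energy: the two values count as about the same. Across the functionals, on the geometries optimised at B3LYP-D3(BJ)/def2-SVP, the saddle point's and those of the minima on both sides, the barrier in electronic energy above the minimum at the reactant end of the path in the gas phase comes to 8.6 kcal/mol at B3LYP-D3(BJ)/def2-SVP, 7.2 kcal/mol at B3LYP-D3(BJ)/def2-TZVP, 10.6 kcal/mol at M06-2X/def2-TZVP, 11.7 kcal/mol at ωB97X-D/def2-TZVP and 11.9 kcal/mol at ωB97M-V/def2-TZVP. The blind forecast of 29.0 kcal/mol for the barrier in electronic energy above the minimum at the reactant end of the path at ωB97M-V/def2-TZVP//B3LYP-D3(BJ)/def2-SVP in the gas phase lies 17.1 kcal/mol over the calculated value. For the whole step, the calculation reports a -40.7 kcal/mol reaction energy in electronic energy between the minima at the two ends of the path at ωB97M-V/def2-TZVP//B3LYP-D3(BJ)/def2-SVP in the gas phase.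

What does the saddle point look like in its bonding? Charges are IAO charges and bond orders are Wiberg bond orders in the IAO basis, at B3LYP-D3(BJ)/def2-SVP. The two bonds on their way out stand as C4-N2 with a bond order of 0.52 at the transition state and N5-C8 with a bond order of 0.67. The bonds of the remaining ring show C4-N7 with a bond order of 1.23, C8-N9 with a bond order of 1.20 and N9-N7 with a bond order of 1.60. The departing pair of nitrogen atoms has N2-N5 with a bond order of 2.30. For the charge on that pair, the calculation places -0.11 e on N2 at the reactant end of the path and -0.05 e on N2 at the transition state. On its partner atom stand -0.11 e on N5 at the reactant end of the path and -0.04 e on N5 at the transition state.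

How much of the change has been covered at this point? C4-N2 has covered 46% of the way to its product bond order, and N5-C8 has covered 32% of the way to its product bond order. On average the two breaking bonds stand at 39% of their change in bond order, with a synchronicity of 0.82 at the transition state. The path runs in one stage. The blind forecast that the transition state would be early holds: the saddle point is early.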